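At the reactant end of the path two separate molecules stand side by side. One is `N#C[C:2]#[N+:6][O-:5]`, a chain in which a cyano group is attached to C2, C2 is drawn with a triple bond to N6, and N6 carries a formal positive charge next to the negatively charged O5. The other is `O=C1C=C(Br)C(=O)[CH:8]=[CH:4]1`, a six-membered ring with two carbonyl groups, one ring double bond that bears bromine, and a second ring double bond, C8-C4, whose two carbons each bear a hydrogen. The product `N#C[C:2]1=[N:6][O:5][C@H:4]2C(=O)C=C(Br)C(=O)[C@@H:8]12` tells which bonds must change. C2-C8 forms and O5-C4 forms, so a new five-membered ring is fused onto the six-membered one. Within that ring C2-N6 drops to a double bond and C8-C4 drops to a single bond, and the formal charges on N6 and O5 are gone. The double bond that bears bromine and both carbonyl groups are drawn unchanged. At the transition state the reacting atoms C2, N6, O5, C4 and C8 form a ring of five atoms.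

Three questions are open. How high is the climb? Where on the path does the transition state lie? How far has each of the two new bonds come at a given point of the path?

Two conventions are needed for what follows: the bond orders are of Wiberg's kind, in the IAO basis, and the level is B3LYP-D3(BJ)/def2-SVP in the gas phase and the energies are given in electronic energy, unless something else is named; a barrier is counted from the complex of the two partners. The climb comes out as a barrier of 15.3 kcal/mol in electronic energy above the complex of the two partners at B3LYP-D3(BJ)/def2-SVP in the gas phase. A single-point energy on the same geometries yields a barrier of 16.8 kcal/mol in electronic energy above the complex of the two partners at ωB97M-V/def2-TZVP//B3LYP-D3(BJ)/def2-SVP in the gas phase.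

As for the place of the saddle point, the transition state comes at 35% of the stretch of the path in which the bonds change. Judged by how far the bond changes have come, the transition state is early, and the path runs in one stage.

Beyond the saddle point the things to look at are the two contacts that close the ring, the carbon-carbon one and the oxygen-carbon one, each with its length and its bond order. In the calculation, at 49% of the stretch of the path in which the bonds change the electronic energy at B3LYP-D3(BJ)/def2-SVP in the gas phase is 12.6 kcal/mol above the complex of the two partners, with C2-C8 at 1.99 Å (bond order 0.52), O5-C4 at 2.17 Å (0.37). The progress of each contact can also be marked singly: C2-C8 reaches half of its change at 47% of the stretch of the path in which the bonds change, and O5-C4 reaches half of its change at 57% of that stretch.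

What remains is the product end of the path, where the same two distances are to be read against the single bonds drawn in the fused ring. There, at 96% of the stretch of the path in which the bonds change the electronic energy at B3LYP-D3(BJ)/def2-SVP in the gas phase is 18.3 kcal/mol below the complex of the two partners, with C2-C8 at 1.56 Å (bond order 0.92), O5-C4 at 1.66 Å (0.79).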